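Look at the drawing and ask what sits on the atoms that react: `C[c:7]1[n:2][cH:5][cH:6][n:4][n:10]1.C1CC1[CH:11]=[CH2:3]>>C[C@@:7]12[N:2]=[CH:5][C@@H:6]([N:4]=[N:10]1)[C@@H:11](C1CC1)[CH2:3]2`. As drawn, from left to right, this step is a Diels-Alder reaction of an azine with an alkene.

What sits at C7 of the azine `C[c:7]1[n:2][cH:5][cH:6][n:4][n:10]1`? A methyl group, and C7 has a ring nitrogen on each side, N2 and N10. And at C6, the ring atom across from it? One hydrogen, with C5 and N4 as its ring neighbours. Count round the ring and you meet C7, N2, C5, C6, N4 and N10: six atoms, three of them nitrogen, with N4 and N10 bonded to each other.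

Now the alkene `[CH2:3]=[CH:11]C1CC1`. Its C3 is a methylene end with two hydrogens. Its C11 carries one hydrogen and the cyclopropyl group, and the three-membered ring of that group stays intact in this step.

Which atoms join? C7 meets C3 and C6 meets C11, and these are the two bonds that form: C7-C3 and C6-C11. In the alkene, C3-C11 drops to a single bond. In the azine, C7-N10, N4-C6, C7-N2 and C5-C6 each drop to a single bond, while N10-N4 and N2-C5 each rise to a double bond. As drawn, no bond breaks.

What do you have at the end? The product `C[C@@:7]12[CH2:3][C@H:11](C3CC3)[C@@H:6]([CH:5]=[N:2]1)[N:4]=[N:10]2` is a bicyclic molecule with C7 and C6 as its bridgeheads, linked by three bridges of two atoms each: N2-C5, N10-N4 and C3-C11. The methyl group is now on a bridgehead, and the cyclopropyl group is on the carbon bridge.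

The geometries come from B3LYP-D3(BJ)/def2-SVP; the barriers, electronic energies in the gas phase, count from the separated molecules. Between B3LYP/def2-SVP and B3LYP-D3(BJ)/def2-SVP this step's barrier moves by -10.0 kcal/mol: from 26.7 kcal/mol to 16.7 kcal/mol. In its class, 221 steps computed alike, the same change comes to -10.9 kcal/mol in the median and to between -12.2 kcal/mol and -9.5 kcal/mol in eight of ten: this step lies inside that span. What to allow for on a next step of this class computed alike: 1.4 kcal/mol around the barrier at B3LYP/def2-SVP with the class's median added, as in eight of ten or more of these steps. On this step itself 26.7 kcal/mol with the median added gives 15.8 kcal/mol, 0.9 kcal/mol from the 16.7 kcal/mol at B3LYP-D3(BJ)/def2-SVP: within that allowance.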